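What can be said about this barrier before anything is computed for this molecule? To begin with, only what the drawings show. The reactant is `C[NH:4][NH:5][C:7](N)(N)[CH3:6]`. C7 carries two amino groups, the methyl carbon C6 and the nitrogen N5; N5 is bonded to N4, and N4 holds H4 and a methyl group of its own. The products are `C/[N:4]=[NH+:5]/[C-:7](N)N` and `[CH4:6]`. Reading one side against the other, C7-C6 breaks, N4-H4 breaks, and C6-H4 forms: the methyl group leaves C7 and takes the hydrogen of N4 with it as methane. The fragment that stays is drawn with a double bond between N4 and N5, a positive formal charge on N5 and a negative one on C7.

What has to be fixed before an energy means anything? The convention: barriers are counted from the minimum at the reactant end of the path; unless something else is named they are given in electronic energy, in the gas phase, at ωB97M-V/def2-TZVP//B3LYP-D3(BJ)/def2-SVP. How high is the climb for this molecule itself? The calculation finds a 61.4 kcal/mol barrier in electronic energy above the minimum at the reactant end of the path at ωB97M-V/def2-TZVP//B3LYP-D3(BJ)/def2-SVP in the gas phase. And where does the path end? The product side comes with a reaction energy of 29.0 kcal/mol in electronic energy between the minima at the two ends of the path at ωB97M-V/def2-TZVP//B3LYP-D3(BJ)/def2-SVP in the gas phase.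

Now the sceptic's real question: how close does one come with other reactions alone? First it must be clear which reactions count as kin, and how many of them were counted. What makes these reactions one class: C6-H4 forms, C7-C6 and N4-H4 break, and C7-N5 changes its bond order; one reactant molecule; the RGD1 data set, computed anew at B3LYP-D3(BJ)/def2-SVP. Nothing else is shared by rule. The numbers of the class are counted over 30 of the reactions of this class from the RGD1 data set that we have computed anew, each with a path of our own that joins its two ends. What is the anchor? The card has a median barrier of the class of 74.1 kcal/mol in electronic energy above the minimum at the reactant end of the path. What does it say for the present case when that case is withheld? Here the class card's estimate of 74.3 kcal/mol for the barrier in electronic energy above the minimum at the reactant end of the path at ωB97M-V/def2-TZVP//B3LYP-D3(BJ)/def2-SVP in the gas phase, made without this reaction, came out 12.9 kcal/mol too high. How reliable is the card by its own count? That count yields a mean absolute error of 8.5 kcal/mol for the card's own estimate of the barrier in electronic energy (the median of the other members), each member left out in turn.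

Can the geometry of the saddle point be estimated in the same way? For the forming bond the card offers a median C6-H4 length of 1.44 Å at the transition states of the class and a 90th-percentile C6-H4 length of 1.51 Å. For the breaking carbon-carbon bond it offers a median C7-C6 length of 2.46 Å. The bond from nitrogen to hydrogen spans a range between a 10th-percentile N4-H4 length of 1.21 Å and a 90th-percentile N4-H4 length of 1.40 Å. What does the optimised saddle point of this reaction have? It shows lengths of 1.60 Å for C6-H4 and 2.53 Å for C7-C6 and 1.17 Å for N4-H4 at the transition state. How did the card do, bond by bond? For the new bond, the class card's estimate of 1.44 Å for C6-H4 at the transition state, made without this reaction, came out 0.16 Å too short. For the bond to the leaving carbon, the class card's estimate of 2.46 Å for C7-C6 at the transition state, made without this reaction, came out 0.07 Å too short. For the bond that gives up the hydrogen, the class card's estimate of 1.27 Å for N4-H4 at the transition state, made without this reaction, came out 0.10 Å too long.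

A length alone does not tell how far a bond has changed, and a measure is needed: by bond order is meant the Wiberg bond order in the IAO basis, at B3LYP-D3(BJ)/def2-SVP. Which of the three bonds has come furthest? By that measure C7-C6 is further along than C6-H4 at the transition state, and at the transition state, N4-H4 is less advanced than C7-C6. How do the two bonds to H4 stand to one another? In the computed structure C6-H4 and N4-H4 are about equally far along at the transition state. Where on the path does the saddle point lie? As computed, the saddle point is central.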